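Start with the groups around the reacting atoms in `C[C:3](=[O:2])/[CH:9]=[C:5](/c1ccncc1)[CH3:1]>>C/[C:3]([OH:2])=[CH:9]/[C:5](c1ccncc1)=[CH2:1]`: C1 is a methyl carbon on C5, and C5 also carries a pyridine ring; C9, next to C5, carries one hydrogen; C3, next to C9, carries O2 and another methyl group. As drawn, from left to right, this step is a [1,5] sigmatropic shift of hydrogen from a methyl group, cis to the carbonyl group, to the oxygen of an enone or enal, giving a dienol. What is the molecule on the left? It is an enone, with its carbonyl group at C3 and O2 and a carbon-carbon double bond between C5 and C9. On that side, O2 has no hydrogen and C1 has three, H1 among them. Now walk the chain from C1 to O2 and you meet C1, C5, C9, C3 and O2, five atoms in a row. And what is the molecule on the right? It is a dienol, whose hydroxyl group stands on C3 and whose methylene end is C1. Which bonds are new, and which are gone? H1 passes from C1 to O2, so H1-O2 forms and H1-C1 breaks. You can also read the changes along the chain: C1-C5 rises to a double bond, C9-C3 rises to a double bond, C5-C9 drops to a single bond, and C3-O2 drops to a single bond. The comparison is of electronic energies in the gas phase; by reaction energy is meant the difference between the reactant and the product, each at its lowest located minimum; the geometries come from B3LYP-D3(BJ)/def2-SVP and stay the same at both levels. From M06-2X/def2-TZVP to ωB97M-V/def2-TZVP this step's reaction energy goes from 7.4 kcal/mol to 9.3 kcal/mol; the shift is +1.9 kcal/mol. Within the class, over 153 counted steps, the shift has its median at +1.8 kcal/mol; +1.5 kcal/mol to +2.0 kcal/mol holds eight of ten; this step, one of those counted, lies inside that span. For a further step in this class, the class's rule gives that step's reaction energy at ωB97M-V/def2-TZVP as the one at M06-2X/def2-TZVP plus 1.8 kcal/mol, usually to within 0.3 kcal/mol, that span's farthest reach from its median; the margin tells how well the one level can stand in for the other in this class, not how accurate either is. Applied to this step, the rule turns 7.4 kcal/mol into 9.2 kcal/mol (plus 1.8 kcal/mol); at ωB97M-V/def2-TZVP the calculation gives 9.3 kcal/mol, 0.1 kcal/mol away, inside the margin.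

How often such an estimate holds was counted on some computed cases of the class; for further cases it may hold less often.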